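How much does the barrier of this step depend on the level of theory, if the structures stay the same?

Begin with the ring of atoms in which the bonds change, and read it from the reaction as drawn: `COC(=O)[c:5]1o[cH:2][cH:1][cH:9]1.FC(F)C[CH:7]=[O:8]>>COC(=O)[C@:5]12O[C@H:2]([CH:1]=[CH:9]1)[C@@H:7](CC(F)F)[O:8]2`. As drawn, from left to right, this step is a hetero-Diels-Alder reaction of a diene with a heterodienophile. On the left stands a five-membered ring whose oxygen links C5 and C2, and C5 carries the ester group. Its partner has C7 double-bonded to O8, and C7 carries the difluoroethyl group. Two bonds form: C2-C7 forms and C5-O8 forms. Now walk round from C2 through C1, C9, C5, O8 and C7, back to C2. At the saddle point these reacting atoms form a ring of six atoms, and the transition state is exo. Within that ring, C7-O8 drops to a single bond, C2-C1 and C9-C5 drop to single bonds, and C1-C9 rises to a double bond.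

The saddle point and the minima on both sides were optimised at B3LYP-D3(BJ)/def2-SVP, and every other level named here is a single point on those geometries. The level is B3LYP-D3(BJ)/def2-SVP in the gas phase, the energies are given in electronic energy and a barrier is counted from the separated molecules, unless something else is named.

Your question has three parts. What does going to each other level do to the barrier? How high is the barrier at each level? And what is the reaction energy at each?

Take B3LYP/def2-SVP to begin with, which has the basis set of the geometry's own level. With B3LYP-D3(BJ)/def2-SVP as the reference, B3LYP/def2-SVP//B3LYP-D3(BJ)/def2-SVP gives a barrier, counted from the separated molecules, that is 6.8 kcal/mol higher, in electronic energy in the gas phase. Now change the basis set alone, to B3LYP-D3(BJ)/6-31G(d). With B3LYP-D3(BJ)/def2-SVP as the reference, B3LYP-D3(BJ)/6-31G(d)//B3LYP-D3(BJ)/def2-SVP moves the barrier, counted from the separated molecules, by no more than 1.0 kcal/mol, in electronic energy in the gas phase: the two values count as about the same. On that same basis set stands M06-2X/6-31G(d). With B3LYP-D3(BJ)/def2-SVP as the reference, M06-2X/6-31G(d)//B3LYP-D3(BJ)/def2-SVP moves the barrier, counted from the separated molecules, by no more than 0.4 kcal/mol, in electronic energy in the gas phase: the two values count as about the same. Next take PBE0-D3(BJ)/def2-TZVP, which has a functional and a basis set of its own. With B3LYP-D3(BJ)/def2-SVP as the reference, PBE0-D3(BJ)/def2-TZVP//B3LYP-D3(BJ)/def2-SVP gives a barrier, counted from the separated molecules, that is 1.2 kcal/mol lower, in electronic energy in the gas phase. The remaining level, ωB97X-D/def2-SVP, returns to the basis set of the geometry's own level. With B3LYP-D3(BJ)/def2-SVP as the reference, ωB97X-D/def2-SVP//B3LYP-D3(BJ)/def2-SVP gives a barrier, counted from the separated molecules, that is 1.1 kcal/mol higher, in electronic energy in the gas phase.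

Now the barriers themselves, with the geometry's own level at the head and the others in the same order. One set of structures, the saddle point and the minima on both sides as optimised at B3LYP-D3(BJ)/def2-SVP, gives a barrier in electronic energy above the separated molecules in the gas phase of 24.2 kcal/mol at B3LYP-D3(BJ)/def2-SVP, 31.0 kcal/mol at B3LYP/def2-SVP, 23.2 kcal/mol at B3LYP-D3(BJ)/6-31G(d), 23.8 kcal/mol at M06-2X/6-31G(d), 23.0 kcal/mol at PBE0-D3(BJ)/def2-TZVP and 25.3 kcal/mol at ωB97X-D/def2-SVP.

The reaction energies come in that order too. The step starts with a reaction energy of 9.0 kcal/mol in electronic energy between the separate, relaxed molecules of the two sides at B3LYP-D3(BJ)/def2-SVP in the gas phase. Next comes a reaction energy of 15.9 kcal/mol in electronic energy between the separate, relaxed molecules of the two sides at B3LYP/def2-SVP//B3LYP-D3(BJ)/def2-SVP in the gas phase. The calculation then gives a reaction energy of 7.7 kcal/mol in electronic energy between the separate, relaxed molecules of the two sides at B3LYP-D3(BJ)/6-31G(d)//B3LYP-D3(BJ)/def2-SVP in the gas phase. Beside it stands a reaction energy of 1.3 kcal/mol in electronic energy between the separate, relaxed molecules of the two sides at M06-2X/6-31G(d)//B3LYP-D3(BJ)/def2-SVP in the gas phase. The next entry is a reaction energy of 4.7 kcal/mol in electronic energy between the separate, relaxed molecules of the two sides at PBE0-D3(BJ)/def2-TZVP//B3LYP-D3(BJ)/def2-SVP in the gas phase. The series closes with a reaction energy of 4.3 kcal/mol in electronic energy between the separate, relaxed molecules of the two sides at ωB97X-D/def2-SVP//B3LYP-D3(BJ)/def2-SVP in the gas phase.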